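`O/[C:8]([CH:7]=[CH2:5])=[NH+:2]/[CH2-:1]`

A: Start with the ring of atoms in which the bonds change: C1, N2, C8, C7 and C5, five reacting atoms that form a ring at the saddle point. The open-chain reactant is `O/[C:8]([CH:7]=[CH2:5])=[NH+:2]/[CH2-:1]`. C1 is the methylene end that carries the formal negative charge, N2 is the positively charged nitrogen beside it, and C8 bears the hydroxyl group and the vinyl group made of C7 and C5.

B: Then what closes the chain?

A: C1-C5 forms. In the same step C5-C7 and N2-C8 drop to single bonds and C8-C7 rises to a double bond. The product is `O[C:8]1=[CH:7][CH2:5][CH2:1][NH:2]1`, with both formal charges gone.

B: The whole step, please.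

A: `O/[C:8]([CH:7]=[CH2:5])=[NH+:2]/[CH2-:1]>>O[C:8]1=[CH:7][CH2:5][CH2:1][NH:2]1`. The saddle point and the minima on both sides were optimised at B3LYP-D3(BJ)/def2-SVP, and every other level is a single point on those geometries.

B: Then two things are open. How high is the climb to this saddle point, and how much does the number move when the level changes? State your convention before any energy.

A: Here it is: barriers are counted from the minimum at the reactant end of the path; unless something else is named they are given in electronic energy, in the gas phase, at B3LYP-D3(BJ)/def2-SVP.

B: Good. The geometry's own level to begin with.

A: For the closure the calculation gives a barrier of 8.7 kcal/mol in electronic energy above the minimum at the reactant end of the path at B3LYP-D3(BJ)/def2-SVP in the gas phase.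

B: What comes out with the same functional and basis set once the dispersion term is left off?

A: There the calculation gives a barrier of 9.2 kcal/mol in electronic energy above the minimum at the reactant end of the path at B3LYP/def2-SVP//B3LYP-D3(BJ)/def2-SVP in the gas phase.

B: And the third level?

A: For it the calculation gives a barrier of 6.6 kcal/mol in electronic energy above the minimum at the reactant end of the path at ωB97M-V/def2-TZVP//B3LYP-D3(BJ)/def2-SVP in the gas phase.

B: Now the reaction energies, in the same order of levels.

A: The ring closure comes with a reaction energy of -41.2 kcal/mol in electronic energy between the minima at the two ends of the path at B3LYP-D3(BJ)/def2-SVP in the gas phase. Next is a reaction energy of -40.9 kcal/mol in electronic energy between the minima at the two ends of the path at B3LYP/def2-SVP//B3LYP-D3(BJ)/def2-SVP in the gas phase. The third value is a reaction energy of -50.8 kcal/mol in electronic energy between the minima at the two ends of the path at ωB97M-V/def2-TZVP//B3LYP-D3(BJ)/def2-SVP in the gas phase.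

B: Back to the barrier. Which way does each shift go against the geometry's own level?

A: By the calculation, in electronic energy in the gas phase, the change from B3LYP-D3(BJ)/def2-SVP to B3LYP/def2-SVP//B3LYP-D3(BJ)/def2-SVP moves the barrier, counted from the minimum at the reactant end of the path, by 0.5 kcal/mol, which counts as about the same.

B: And for the other level?

A: By the calculation, in electronic energy in the gas phase, the change from B3LYP-D3(BJ)/def2-SVP to ωB97M-V/def2-TZVP//B3LYP-D3(BJ)/def2-SVP lowers the barrier, counted from the minimum at the reactant end of the path, by 2.0 kcal/mol.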